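In the reaction `COC(OC)[C:9](=[CH2:3])[CH-:7][N+:4]#[C:1]C>>COC(OC)[C:9]1=[CH:7][N:4]=[C:1](C)[CH2:3]1`, a methyl group sits on C1, and a dimethoxymethyl group, a carbon bearing two methoxy groups and one hydrogen, sits on C9. As drawn, from left to right, this step is a 1,5-electrocyclisation of a C-vinyl nitrile ylide. The reactant `[CH2:3]=[C:9]([CH-:7][N+:4]#[C:1]C)C(OC)OC` is an open-chain molecule with two opposite formal charges on adjacent atoms: N4 is positive, and C7, which bears one hydrogen, is negative. A triple bond joins N4 to C1, and a double bond joins C9 to C3, a methylene end with two hydrogens. Along the connected atoms C1, N4, C7, C9 and C3, the atoms C1 and C3 stand at the two ends of the path. The product `COC(OC)[C:9]1=[CH:7][N:4]=[C:1](C)[CH2:3]1` is a neutral molecule with a five-membered ring made of four carbons and one nitrogen. The new bond is C1-C3, which closes this ring. C1 has two bonded neighbours in the reactant and three in the product. The triple bond of the reactant is gone: C1-N4 drops to a double bond. The carbon-carbon double bond at the methylene end is gone too: C9-C3 drops to a single bond. C7-C9 rises to a double bond. C3 is the one ring atom that carries no double bond in the product. The formal charges on N4 and C7 are absent from the product as drawn. Each reaction energy is the difference between the reactant and the product, each at its lowest located minimum: what the product side has, less what the reactant side has; a single level serves throughout, B3LYP-D3(BJ)/def2-SVP in the gas phase, for geometries and harmonic frequencies too; in this class one molecule becomes another; free energies are for ideal gases at 298.15 K, each species at 1 atm. In electronic energy the reaction energy is -41.1 kcal/mol, in free energy -37.8 kcal/mol: this step's correction comes to +3.3 kcal/mol. The correction splits into +1.0 kcal/mol from zero-point energy and thermal enthalpy and +2.3 kcal/mol from the entropy term. Leaving the class aside and counting all 14,077 computed steps in which one molecule becomes another, none larger than 26 non-hydrogen atoms, the corrections centre on a median of 0.0 kcal/mol, with four in five between -1.7 kcal/mol and +2.8 kcal/mol; a step of an unknown class can go by its electronic reaction energy alone, give or take 2.8 kcal/mol. Among 99 counted steps of this class the median correction is +3.4 kcal/mol; +2.6 kcal/mol to +4.0 kcal/mol holds four in five; this step's own correction lies inside that range. For a further step of the class: add 3.4 kcal/mol to its electronic reaction energy to obtain the one in free energy; margin 0.8 kcal/mol, that range's farthest reach from its median; it is the correction's spread that the margin measures: how accurate the reaction energy is at this level is another matter. On this step the coarser rule adds nothing: -41.1 kcal/mol against -37.8 kcal/mol computed, 3.3 kcal/mol apart, outside the coarser rule's margin of 2.8 kcal/mol. The class's rule on this step: -41.1 kcal/mol plus 3.4 kcal/mol gives -37.7 kcal/mol, 0.1 kcal/mol from the computed -37.8 kcal/mol, inside the class's margin of 0.8 kcal/mol; here the class's rule comes nearer. This step's electronic reaction energy is better taken from ωB97M-V/def2-TZVP, which on the same geometries gives -50.1 kcal/mol.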